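`C[Si:8](C)(C)[N:1](c1ccc(C#N)cc1)[CH:9]=[O:4]`

The single change sits on N1: `C[Si](C)(C)N(C=O)c1ccc(C#N)cc1` carries a 4-cyanophenyl group there, and `COCN(C=O)[Si](C)(C)C` carries a methoxymethyl group. Everything else in the two structures is identical, the trimethylsilyl group and the formyl group included. In both, the step is the shift of silicon from nitrogen to oxygen, drawn here for the 4-cyanophenyl member: `C[Si:8](C)(C)[N:1](c1ccc(C#N)cc1)[CH:9]=[O:4]>>C[Si:8](C)(C)[O:4]/[CH:9]=[N:1]/c1ccc(C#N)cc1`. Si8-O4 is the new bond, and Si8-N1 breaks. N1-C9 rises to a double bond, and C9-O4 drops to a single bond. The varied group stands directly on a reacting atom, N1, which is bonded to a ring carbon in one member and to a methylene carbon in the other. The bond from N1 to that carbon stays intact in the step.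

Three questions are open. How high is the barrier in each member? How do the two bonds to silicon look at each transition state? Where does each step end?

For the energies, the level is ωB97M-V/def2-TZVP//B3LYP-D3(BJ)/def2-SVP in the gas phase and the energies are given in electronic energy, unless something else is named; a barrier is counted from the reactant at its lowest located minimum. Turning to the barrier itself, going from the 4-cyanophenyl member to the methoxymethyl member raises the barrier in electronic energy above the reactant at its lowest located minimum at ωB97M-V/def2-TZVP//B3LYP-D3(BJ)/def2-SVP in the gas phase by 2.9 kcal/mol, from 18.2 kcal/mol to 21.1 kcal/mol.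

The two bonds to silicon come next, taken one at a time. Si8-N1 is the bond on the atom that carries the varied group, and Si8-O4 is the bond forming at the oxygen of the formyl group. The optimised structures have Si8-O4 at 2.06 Å and Si8-N1 at 2.09 Å at the transition state of the 4-cyanophenyl member, and Si8-O4 at 2.02 Å and Si8-N1 at 2.08 Å at the transition state of the methoxymethyl member. For how far each bond has changed, by bond order is meant the Wiberg bond order in the IAO basis, at B3LYP-D3(BJ)/def2-SVP. The two members are about the same in the Si8-N1 distance, the mean share of their change in bond order that the two forming and breaking bonds have made and the synchronicity, all at the transition state. At the oxygen end, Si8-O4 at the transition state of the methoxymethyl member, 2.02 Å, is shorter than that bond at the transition state of the 4-cyanophenyl member, 2.06 Å. As for the place of the saddle point along the path, the transition state is central in both members.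

One open question remains: where each step ends. The products are `C[Si:8](C)(C)[O:4]/[CH:9]=[N:1]/c1ccc(C#N)cc1` and `COC/[N:1]=[CH:9]/[O:4][Si:8](C)(C)C`, each with silicon on O4 and a carbon-nitrogen double bond. The reaction energy in electronic energy between the separate, relaxed molecules of the two sides at ωB97M-V/def2-TZVP//B3LYP-D3(BJ)/def2-SVP in the gas phase for the methoxymethyl member, 4.9 kcal/mol, is higher than that for the 4-cyanophenyl member, -0.7 kcal/mol.

And the barriers at the level of the geometries? The barrier in electronic energy above the reactant at its lowest located minimum at B3LYP-D3(BJ)/def2-SVP in the gas phase for the methoxymethyl member, 24.0 kcal/mol, is higher than that for the 4-cyanophenyl member, 19.6 kcal/mol.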